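Start at the drawing, with the groups at the carbons that react: `CCC[C:1]1=[CH:7][C@:6]2(C)[N:4]=[N:8][C@H:5]1[N:3]=[N:2]2>>CCC[c:1]1[cH:5][n:8][n:4][c:6](C)[cH:7]1.[N:3]#[N:2]`. As drawn, from left to right, this step is a retro-Diels-Alder loss of dinitrogen from the bicyclic adduct of an azine and an alkyne.

C6 carries a methyl group and C5 a single hydrogen, and these are the two bridgehead carbons of the reactant. The propyl group stands on C1, the alkene carbon next to C5, while C7, the alkene carbon next to C6, carries a hydrogen. Three bridges of two atoms each run between C5 and C6: C1 and C7, N2 and N3, N4 and N8. Each bridge is drawn with a double bond, and neither side of the reaction carries a formal charge. The left side is one molecule and the right side is two. One of the two is dinitrogen, made of N2 and N3. The other is a pyridazine, a six-membered ring with two neighbouring nitrogens. Two bonds break: C6-N2 and N3-C5. N2 and N3 then stand free of the carbon frame, and N2-N3 rises to a triple bond. No two atoms are joined on the product side that were apart in the reactant. The remaining two bridges, joined through C5 and C6, become the ring of the product. C6-N4, C6-C7, C5-N8 and C5-C1, single in the reactant, gain double-bond character in that ring, while N8-N4 and C7-C1, double in the reactant, take on single-bond character.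

Each reaction energy is the difference between the separate, relaxed molecules of the two sides: what the product side has, less what the reactant side has; the class is one in which one molecule becomes two; geometries, harmonic frequencies and energies are all computed at B3LYP-D3(BJ)/def2-SVP in the gas phase; each species counts as an ideal gas at 1 atm, 298.15 K. The electronic reaction energy of this step, -58.7 kcal/mol, becomes -72.6 kcal/mol in free energy: the correction amounts to -13.9 kcal/mol. The entropy term alone comes to -13.1 kcal/mol: two molecules move and turn freely where one did, and what was vibration is now free motion; the rest of the correction, -0.8 kcal/mol, is zero-point energy and thermal enthalpy. Over 8,144 computed steps of every class in which one molecule becomes two (up to 24 non-hydrogen atoms), -15.1 kcal/mol is the median correction, and from -17.1 kcal/mol to -13.3 kcal/mol lie four in five; for a step whose class is not counted, that gives: electronic reaction energy less 15.1 kcal/mol, margin 2.0 kcal/mol. That margin comes from the steps counted, most of which lose a small molecule, and does not hold for every class: many steps that split a molecule take off about 18 kcal/mol. Narrowed to this class (44 counted steps) the median correction is -13.4 kcal/mol and four in five fall between -14.2 kcal/mol and -13.1 kcal/mol; the step told here stands inside that range. To estimate the reaction energy in free energy of a further step of this class, take 13.4 kcal/mol off its electronic reaction energy and allow 0.8 kcal/mol, as far as that range reaches from the median; what the margin covers is the correction's spread, not the error of a reaction energy. On this step the coarser rule gives -73.8 kcal/mol against -72.6 kcal/mol computed: 1.2 kcal/mol apart, inside the coarser rule's margin of 2.0 kcal/mol. With the class's median instead, -58.7 kcal/mol less 13.4 kcal/mol makes -72.1 kcal/mol, 0.5 kcal/mol away from the computed -72.6 kcal/mol, inside the class's margin of 0.8 kcal/mol; the nearer estimate is the class's.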